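`C/[N+:7]([CH2-:2])=[CH:5]\C#N.C[C:8](C=O)=[CH2:6]>>C[N:7]1[CH2:2][CH2:6][C@@:8](C)(C=O)[C@@H:5]1C#N`

`C/[N+:7]([CH2-:2])=[CH:5]\C#N.C[C:8](C#N)=[CH2:6]>>C[N:7]1[CH2:2][CH2:6][C@@:8](C)(C#N)[C@@H:5]1C#N`

The pair shown is made of two reactions of a single class: each time, from left to right as drawn, a 1,3-dipolar cycloaddition of an azomethine ylide to an alkene.

One group differs between the two structures: the formyl member has a formyl group on C8, the cyano member a cyano group. The left-hand side of each holds two molecules. One is the same in both: an azomethine ylide whose positively charged nitrogen N7 bears a methyl group, a negatively charged methylene carbon C2 and a double bond to C5, and C5 bears a cyano group of its own. The other is the alkene, with a methylene end C6 double-bonded to C8, and C8 bears a methyl group besides the group that differs. The right-hand side of each holds one uncharged molecule, a five-membered ring of N7, C2, C6, C8 and C5. The new bonds, the same in both members, are C5-C8 and C2-C6. No link between two atoms is gone: C8-C6 drops to a single bond, and the double bond from the nitrogen becomes a single bond too. The group that differs sits directly on C8, an atom whose bonds change, on both sides of each reaction; in the ring, C8 lies between C5 and C6.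

The reaction energies compared are electronic ones, for the gas phase; structures are not part of the comparison: reactants and products are those optimised at B3LYP-D3(BJ)/def2-SVP for both levels; reaction energies are ranked with their signs, the more negative being the lower, and not ranked at 1.0 kcal/mol or less apart; both reaction energies are defined alike: the difference between the separate, relaxed molecules of the two sides, with the left-hand side subtracted. At B3LYP-D3(BJ)/def2-SVP, -52.1 kcal/mol is computed as the reaction energy of the formyl member, -52.5 kcal/mol as that of the cyano member, 0.4 kcal/mol from each other: no lower member is named. At B3LYP-D3(BJ)/def2-TZVP the reaction energy of the formyl member is -45.1 kcal/mol and that of the cyano member -46.3 kcal/mol, so that the cyano member lies 1.2 kcal/mol lower. The cyano member's reaction energy less the formyl member's equals the energy of an exchange on paper, in which the cyano member's reaction runs forwards and the formyl member's backwards. The shifts from B3LYP-D3(BJ)/def2-SVP to B3LYP-D3(BJ)/def2-TZVP are +7.0 kcal/mol (the formyl member) and +6.2 kcal/mol (the cyano member); the difference was -0.4 kcal/mol and becomes -1.2 kcal/mol: a change of 0.8 kcal/mol. In this class, where 381 pairs of 354 reactions are counted, by size, reaction energies shift by 6.7 kcal/mol in the median and differences change by 0.5 kcal/mol; eight in ten differences change by no more than 1.1 kcal/mol; ranking is possible at B3LYP-D3(BJ)/def2-SVP for 298 pairs: at B3LYP-D3(BJ)/def2-TZVP the ranking comes out the same in 260, opposite in none, too close to call in 38; this pair is one of the pairs counted for the class. If a pair is a new one of this class, take the difference at B3LYP-D3(BJ)/def2-TZVP to be its value at B3LYP-D3(BJ)/def2-SVP: within 1.1 kcal/mol of that value eight times out of ten; in 260 of the 298 ranked pairs the lower member stays the same; single reaction energies are shifted at least twice as much, 6.7 kcal/mol against 0.5 kcal/mol in the median; what is measured is the change of level, not the error of either level. This pair: a change of 0.8 kcal/mol in the difference, within the 1.1 kcal/mol that covers eight pairs in ten; at B3LYP-D3(BJ)/def2-SVP no lower member can be named, while at B3LYP-D3(BJ)/def2-TZVP the cyano member lies lower.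

How often such an estimate holds was counted on some computed cases of the class; for further cases it may hold less often.

For steps of this kind the more reliable ωB97M-V/def2-TZVP puts the reaction energy about 14 kcal/mol lower than B3LYP-D3(BJ)/def2-TZVP does.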